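The step as drawn is `C[C:9]#[N+:4][S-:6].CC[CH:3]=[C:1](C)C>>CC[C@@H:3]1[S:6][N:4]=[C:9](C)[C:1]1(C)C`. C9 carries a methyl group and is triply bonded to N4, which bears a formal positive charge. S6 stands at the end of that chain and bears a formal negative charge. On the other partner, C1 carries two methyl groups, and C3 carries an ethyl group and a hydrogen.

As drawn, from left to right, this step is a 1,3-dipolar cycloaddition of a nitrile sulfide to an alkene.

Which bonds must change? C9-C1 forms and S6-C3 forms. C1-C3 drops to a single bond, and C9-N4 drops from a triple to a double bond. The product is a five-membered ring holding one sulfur and one nitrogen.

How high should the barrier be, judged from the structures alone? The forecaster reasoned that the dipole would be very reactive. The forecaster pictured the alkyl-bearing alkene donating into the dipole reasonably well. It thought a bond to C1 would cost something because that carbon ends up fully substituted. The forecaster concluded that the reactivity of the dipole should outweigh that cost.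

What should the step release? The forecaster reasoned that two new sigma bonds and the relief of the charged dipole would outweigh the loss of the alkene. The forecaster expected the sulfur-carbon bond to be weaker than an oxygen analogue, and it thought this would temper the gain. It expected the release to be large but short of extreme.

Now the climb itself. The level is ωB97M-V/def2-TZVP//B3LYP-D3(BJ)/def2-SVP in the gas phase and the energies are given in electronic energy, unless something else is named; a barrier is counted from the separated molecules. The saddle point stands at a barrier of 13.0 kcal/mol in electronic energy above the separated molecules at ωB97M-V/def2-TZVP//B3LYP-D3(BJ)/def2-SVP in the gas phase. The blind forecast of 13.0 kcal/mol for the barrier in electronic energy above the separated molecules at ωB97M-V/def2-TZVP//B3LYP-D3(BJ)/def2-SVP in the gas phase came out exactly right, which counts as a hit.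

How else can the climb be counted? The calculation also has a barrier of 18.7 kcal/mol in electronic energy above the complex of the two partners at ωB97M-V/def2-TZVP//B3LYP-D3(BJ)/def2-SVP in the gas phase.

What do other levels make of the same structures? With the saddle point and the minima on both sides kept as optimised at B3LYP-D3(BJ)/def2-SVP, the barrier in electronic energy above the separated molecules in the gas phase comes to 7.9 kcal/mol at B3LYP-D3(BJ)/def2-SVP, 10.9 kcal/mol at B3LYP-D3(BJ)/def2-TZVP, 7.7 kcal/mol at PBE0-D3(BJ)/def2-SVP and 13.0 kcal/mol at ωB97M-V/def2-TZVP. Taking the basis set first, going from B3LYP-D3(BJ)/def2-SVP to B3LYP-D3(BJ)/def2-TZVP//B3LYP-D3(BJ)/def2-SVP, in electronic energy in the gas phase, raises the barrier, counted from the separated molecules, by 3.0 kcal/mol. Turning to the functional, going from B3LYP-D3(BJ)/def2-SVP to PBE0-D3(BJ)/def2-SVP//B3LYP-D3(BJ)/def2-SVP, in electronic energy in the gas phase, moves the barrier, counted from the separated molecules, by 0.2 kcal/mol, which counts as about the same.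

Where does the step lead? The path has a -44.2 kcal/mol reaction energy in electronic energy between the minima at the two ends of the path at ωB97M-V/def2-TZVP//B3LYP-D3(BJ)/def2-SVP in the gas phase. The geometry's own level has a -35.0 kcal/mol reaction energy in electronic energy between the minima at the two ends of the path at B3LYP-D3(BJ)/def2-SVP in the gas phase. The relaxed molecules show a -49.9 kcal/mol reaction energy in electronic energy between the separate, relaxed molecules of the two sides at ωB97M-V/def2-TZVP//B3LYP-D3(BJ)/def2-SVP in the gas phase. The blind forecast of -40.0 kcal/mol for the reaction energy in electronic energy between the separate, relaxed molecules of the two sides at ωB97M-V/def2-TZVP//B3LYP-D3(BJ)/def2-SVP in the gas phase came out 9.9 kcal/mol too high.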